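In `C[C:4](=[CH2:2])[C:3](C#N)=[N+:8]=[N-:9]>>C[C:4]1=[C:3](C#N)[N:8]=[N:9][CH2:2]1`, a cyano group sits on C3, the carbon that bears the diazo unit, and a methyl group sits on C4, the neighbouring carbon. The step drawn here, read from left to right, is a 1,5-electrocyclisation of a vinyldiazo compound to a 3H-pyrazole. The reactant is an open chain in which C3 is doubly bonded to N8, which bears the formal positive charge, and terminal N9 bears the formal negative charge; C4 is joined to C3 by a single bond and to the methylene end C2 by a double bond. C2-N9 forms between the two ends of this chain. C2-C4 and C3-N8 drop to single bonds, and C4-C3 rises to a double bond. The product is a neutral five-membered ring in which C2 is now a methylene bonded to N9, and the methyl and cyano groups stand on the two ends of the ring's carbon-carbon double bond. Geometries from B3LYP-D3(BJ)/def2-SVP; on them electronic energies in the gas phase, barriers from the reactant at its lowest located minimum. +0.1 kcal/mol: by so much this step's barrier moves from B3LYP-D3(BJ)/def2-SVP, 24.3 kcal/mol, to B3LYP-D3(BJ)/def2-TZVP, 24.4 kcal/mol. The class's own record, 65 steps computed alike: a median move of +0.1 kcal/mol, eight of ten from -0.6 kcal/mol to +0.3 kcal/mol: this step lies inside that span. In the median the class hardly moves, by +0.1 kcal/mol: what matters is the allowance; the barrier at B3LYP-D3(BJ)/def2-TZVP of a next step computed alike is estimated by its barrier at B3LYP-D3(BJ)/def2-SVP with the class's median added, give or take 0.7 kcal/mol: the sum lay that near in eight of ten or more of the steps counted. Taken as it is, this step's barrier at B3LYP-D3(BJ)/def2-SVP misses the one at B3LYP-D3(BJ)/def2-TZVP by 0.1 kcal/mol; the class's median added gives a sum of 24.4 kcal/mol, 0.0 kcal/mol away: within the allowance. This step is itself among the 65 steps counted.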